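Two drawings, and I take them in order. The first reaction: `C[N:10]=[C:8]=O.N=[C:1]=[CH2:11]>>[H]/N=[C:1]1\[N:10](C)[C:8](=O)[CH2:11]1`. The second reaction: `C/[N:9]=[C:5](\N)[CH2:4][N:2]=O>>C[N:9]([N:2]=O)[C:5](N)=[CH2:4]`.

I start with the first reaction. Two molecules go in. One is methyl isocyanate. It carries a methyl group on N10. N10 is double-bonded to C8, and C8 is double-bonded to an oxygen. So C8 is the middle carbon of a chain of two double bonds. The other molecule is a ketenimine, and it has the same kind of chain. A nitrogen with one hydrogen is double-bonded to C1, and C1 is double-bonded to the methylene carbon C11. So C1 is a middle carbon too. That gives me two middle carbons and several end atoms to pair up. I read the pairing off the product. C8-C11 forms. N10-C1 forms. Each middle carbon takes an end atom of the other molecule. The two molecules are now joined at both ends, and C1, N10, C8 and C11 make a ring of four atoms.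

I go round that ring. N10 is bonded to C1 and C8 and still carries its methyl group. C8 carries the oxygen as a carbonyl group. C11 is a methylene carbon, bonded to C8 and C1. C1 carries the nitrogen with its hydrogen, outside the ring and still double-bonded. Two double bonds give way. C11-C1 drops to a single bond. N10-C8 drops to a single bond. What is new at the end? An amide inside the ring, with N10 on the carbonyl carbon C8. An imine carbon, C1, on the same ring nitrogen. The two chains of double bonds are gone. Every atom that went in is still there, now in one molecule.

The level is ωB97M-V/def2-TZVP on geometries from B3LYP-D3(BJ)/def2-SVP in the gas phase throughout; the first reaction's barriers are counted from the separated molecules, the second's from the minimum at the reactant end of the path. Zero-point and thermal terms come from a frequency calculation at B3LYP-D3(BJ)/def2-SVP, at 298.15 K. At the transition state the calculation has C1, N10, C8 and C11 as a ring of four atoms, the two molecules now one structure. From electronic energy to free energy, the first reaction's barrier in kcal/mol reads 25.0 (electronic energy), 25.9 (zero-point energy added), 25.0 (enthalpy), 37.2 (free energy, harmonic, 1 atm), 35.6 (free energy, low modes after Grimme, 1 M).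

Now I turn to the second reaction. One molecule goes in. I walk along its chain. A methyl group stands on N9. N9 is double-bonded to C5. C5 is bonded to C4 and also carries an amino group. C4 is a methylene carbon, bonded to N2. N2 is double-bonded to an oxygen, which makes it a nitroso group, and that group stands on carbon. Now the product. The nitroso group stands on N9. So N2-N9 forms and C4-N2 breaks. The group has crossed the chain, from one end of the stretch N9, C5, C4 to the other. The double bond changes place too. C4-C5 rises to a double bond. C5-N9 drops to a single bond. At the end C4 is a terminal methylene carbon, double-bonded to C5. C5 still carries its amino group. N9 now holds three groups: the methyl group, the nitroso group and C5. The nitrogen-oxygen double bond of the nitroso group is the same in both drawings. One molecule goes in, one comes out, with the same atoms and new connections.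

At the transition state the calculation has N2, C4, C5 and N9 as a ring of four atoms. For the second reaction, in kcal/mol: 38.2 in electronic energy, 36.5 with zero-point energy, 36.4 as an enthalpy, 37.1 as a free energy (harmonic, 1 atm), 36.8 as a free energy (low modes after Grimme, 1 M).

Both drawings end in a single neutral molecule. At 298.15 K a move of the standard state from 1 atm to 1 M takes 1.9 kcal/mol (RT ln 24.46) off a free-energy barrier where two molecules become one saddle point, as in the first reaction; where one species goes in, as in the second reaction, it changes nothing. The low modes' treatment after Grimme moves the first reaction's barrier by +0.3 and the second's by -0.3 kcal/mol in the last step, apart from the standard state.

Setting the two drawings side by side, two molecules go into the first reaction, one into the second reaction; in neither is a hydrogen among the atoms whose bonds form or break.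

In the first reaction a ring is still there at the end. In the second reaction the product is an open chain. The first reaction joins two separate molecules by two new bonds. The second makes one bond and breaks another inside a single molecule. Each drawing has seven heavy atoms. The first reaction has four carbons, two nitrogens and an oxygen. The second has three carbons, three nitrogens and an oxygen. Each holds a nitrogen with a methyl group, and in each that nitrogen starts in a double bond to carbon and ends with three single bonds. The oxygen is a carbonyl oxygen in the first reaction and a nitroso oxygen in the second, and it keeps its double bond in both. The spectator nitrogens differ as well: an imine nitrogen with its hydrogen in the first reaction, an amino group in the second. I hold on to those two pictures.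

With the ring closure on one side and the nitroso shift on the other, in electronic energy the second reaction's barrier is the higher by 13.2 kcal/mol, in free energy (low modes after Grimme, 1 M) by 1.2 kcal/mol: the gap has shrunk by 12.0 kcal/mol.

I keep both drawings in view, the ring built from two molecules and the group carried across one chain.

Zero-point energy changes the first reaction's barrier less the second's by +2.6, the step to enthalpy by -0.8, the step to free energy by +11.5 and the last step by -1.3 kcal/mol: +12.0 kcal/mol in all, from -13.2 kcal/mol in electronic energy to -1.2 kcal/mol in free energy (low modes after Grimme, 1 M); a plus raises the first reaction's barrier against the second's. The largest of the four parts is that of the step to free energy; what the step to free energy gives, the last step takes back in part.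

Turning to the ring closure and then the nitroso shift, from enthalpy to free energy (harmonic, 1 atm) the first reaction's barrier shifts by +12.2 and the second reaction's by +0.7 kcal/mol; 11.5 kcal/mol lies between the two steps, and the higher one is the first reaction's.

In the first reaction two molecules are one structure at the saddle point. The first reaction: translation +10.6, rotation +4.6, vibrations -3.0 kcal/mol: together the step of +12.2 kcal/mol from enthalpy to free energy (harmonic, 1 atm).

The one molecule of the second reaction is still one structure at its saddle point. Of the second reaction's step of +0.7 kcal/mol from enthalpy to free energy (harmonic, 1 atm), translation gives 0.0, rotation 0.0, the vibrations +0.7 kcal/mol.

For the joined pair and for the single chain, translation and rotation, the motion of whole molecules, move the first reaction's barrier by +15.2 and the second reaction's by 0.0 kcal/mol: in the first reaction the vibrations give back a part of what the lost motion costs.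

My pair has the ring closure from two molecules and the shift in one, and the step from enthalpy to free energy is the higher for the reaction from two molecules, as in 100 of 100 pairs of this kind. Where two molecules must meet, the saddle point has less freedom of motion than the separate molecules; the entropy lost, times the temperature, adds to the free-energy barrier.

Reading each reaction alone once more, the step that moves the barrier most is the step from enthalpy to free energy (harmonic, 1 atm) in the first reaction (+12.2 kcal/mol) and the step from electronic energy to electronic energy with zero-point energy in the second (-1.7 kcal/mol).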